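Whoever forecast this step blind had the structures in view, the bonds marked as changing, the level and the medium, and nothing that the calculation yields: no energy, no distance, no bond order. The step as drawn is `C[C@H:2]1[CH:5]=[C:1](c2ccc(F)cc2)[CH2:3][S:8]1(=O)=O>>C/[CH:2]=[CH:5]/[C:1](c1ccc(F)cc1)=[CH2:3].O=[S:8]=O`. The step drawn here, read from left to right, is a cheletropic loss of sulfur dioxide from a 3-sulfolene to a diene. The reactant holds a five-membered ring that contains sulfur. In that ring S8 carries two oxygens and is bonded to C2 and C3, while C5 and C1 share the double bond. C2 bears a methyl group, C1 bears the fluorophenyl group, and C3 is a methylene carbon. On the way to the products C2-S8 and C3-S8 break, C5-C1 drops to a single bond, and C2-C5 and C1-C3 each rise to a double bond.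

The forecaster reasoned that the barrier would come from the two bonds to sulfur, which would have to stretch beyond bonding distance before diene conjugation and sulfur-oxygen bonding could compensate. It expected the fluorophenyl group on C1 to lower that barrier by stabilizing the developing diene. It thought the methyl group on C2 would lower it further by weakening the bond at a more substituted centre. The forecaster argued that partial positive or radical-like character would be better tolerated at secondary C2 than at unsubstituted C3. It expected both bonds to be stretched at the transition state and C2-S8 to be the longer of the two. The forecaster judged that bond breaking and the gain of diene conjugation would proceed hand in hand, and it expected a transition state neither very early nor very late but central. The forecaster concluded with a figure for the barrier and one for each of these two lengths.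

Energies come next. The level is ωB97M-V/def2-TZVP//B3LYP-D3(BJ)/def2-SVP in the gas phase and the energies are given in free energy (harmonic, 1 atm), unless something else is named; a barrier is counted from the reactant at its lowest located minimum. The overall step carries a 1.6 kcal/mol reaction energy in free energy (harmonic, 1 atm) between the separate, relaxed molecules of the two sides at ωB97M-V/def2-TZVP//B3LYP-D3(BJ)/def2-SVP in the gas phase. The path itself has a barrier in free energy (harmonic, 1 atm) above the reactant at its lowest located minimum at ωB97M-V/def2-TZVP//B3LYP-D3(BJ)/def2-SVP in the gas phase that comes to 29.7 kcal/mol. The blind forecast of 31.0 kcal/mol for the barrier in free energy (harmonic, 1 atm) above the reactant at its lowest located minimum at ωB97M-V/def2-TZVP//B3LYP-D3(BJ)/def2-SVP in the gas phase lies 1.3 kcal/mol over the calculated value and counts as a hit.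

Then the two bonds to sulfur, one at a time. At C2, the optimised structures show a C2-S8 distance of 1.85 Å at the reactant end of the path and a C2-S8 distance of 2.46 Å at the transition state. The forecast of 2.55 Å for C2-S8 is 0.09 Å longer than the calculated value and counts as a hit. On the side of C3, the same structures have a C3-S8 distance of 1.83 Å at the reactant end of the path and a C3-S8 distance of 2.12 Å at the transition state. The forecast of 2.35 Å for C3-S8 is 0.23 Å longer than the calculated value. Set side by side, C3-S8 at the transition state, 2.12 Å, is shorter than C2-S8, 2.46 Å.

The bonding at the saddle point can be followed as well. By bond order is meant the Wiberg bond order in the IAO basis, by charge the IAO charge, at B3LYP-D3(BJ)/def2-SVP. The two bonds to sulfur stand at a C2-S8 bond order of 0.27 at the transition state and a C3-S8 bond order of 0.47. Within the carbon chain, the saddle point has a C2-C5 bond order of 1.41, a C1-C3 bond order of 1.26 and a C5-C1 bond order of 1.44. The path runs in one stage. C2-S8 stands at 64% of its change in bond order at the transition state, while C3-S8 stands at 41% of its change in bond order. C2-S8 is further along than C3-S8 at the transition state. The two breaking bonds have made 52% of their change in bond order on average at the transition state, and the calculation assigns a synchronicity of 0.79 at the transition state. On the look of the saddle point, the blind forecast that the transition state would be central holds: this is a central transition state.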